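Which bonds have to be made and broken in `C1CC1/[N:1]=[CH:8]/[CH:2]=[N+:9]=[N-:4]>>C1CC1[n:1]1[n:4][n:9][cH:2][cH:8]1`?

The step drawn here, read from left to right, is a ring closure of an alpha-diazoimine to a 1,2,3-triazole.

N1-N4 has to be made: this new bond joins the imine nitrogen to the terminal nitrogen of the diazo group. No pair of atoms bonded on the left stands apart on the right, so no bond is lost.

What are the two molecules? The alpha-diazoimine on the left is an open chain running from N1 to N4. The molecule on the right is a triazole, a five-membered ring with three nitrogens in a row.

Which drawn bonds change their order? N1-C8 and C2-N9, double bonds on the left, drop to single bonds in the ring, and C8-C2 rises to a double bond.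

What sits at the reacting atoms? A cyclopropyl group stands on N1, and C8 and C2 carry one hydrogen each. On the left, N9 bears a formal positive charge and N4 a formal negative charge; the right side is drawn with no formal charges.

The level is B3LYP-D3(BJ)/def2-SVP in the gas phase, for geometries and harmonic frequencies too; throughout this class one molecule becomes another; both reaction energies are differences between the reactant and the product, each at its lowest located minimum, product side less reactant side.

The electronic reaction energy of this step, -19.2 kcal/mol, becomes -16.8 kcal/mol with zero-point energy: the correction amounts to +2.4 kcal/mol.

Zero-point energy is what vibrations hold even at absolute zero; no molecule is gained or lost here, so the correction reflects stiffer or softer vibrations, not more or fewer of them.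

Across all classes, over 14,077 computed steps in which one molecule becomes another (none larger than 26 non-hydrogen atoms), around a median of 0.0 kcal/mol, four in five of the corrections lie from -0.9 kcal/mol to +1.8 kcal/mol; for a step whose class is not counted, that gives: the electronic reaction energy as it stands, margin 1.8 kcal/mol.

In this class by itself 92 steps are counted: a median correction of +2.1 kcal/mol, with four in five from +1.8 kcal/mol to +2.5 kcal/mol; the step told here stands inside that range.

For a further step of the class: add 2.1 kcal/mol to its electronic reaction energy to obtain the one with zero-point energy; margin 0.4 kcal/mol (how far that range reaches from its median); both margins are on the correction between the two kinds of energy, neither on the level's own error.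

This step by the coarser rule: -19.2 kcal/mol unchanged, against -16.8 kcal/mol from the calculation, a gap of 2.4 kcal/mol, outside that rule's margin of 1.8 kcal/mol.

The class's rule yields -19.2 kcal/mol plus 2.1 kcal/mol, that is -17.1 kcal/mol, and leaves 0.3 kcal/mol to the computed -16.8 kcal/mol: inside the class's margin of 0.4 kcal/mol; the nearer estimate is the class's.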